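`COC(=O)C[NH2+:3][BH3-:5].c1csc([CH:4]=[O:2])c1>>COC(=O)C[NH:3][BH2:5].c1csc([CH2:4][OH:2])c1`

`COC[NH2+:3][BH3-:5].c1csc([CH:4]=[O:2])c1>>COC[NH:3][BH2:5].c1csc([CH2:4][OH:2])c1`

The two reactions drawn here belong to one class: read from left to right, each is a transfer of two hydrogens from an amine borane to a carbonyl group.

Common to the (methoxycarbonyl)methyl member and the methoxymethyl member is the hydrogen acceptor, an aldehyde on a thiophene ring: the aldehyde carbon C4, double-bonded to O2, stands on the ring carbon next to sulfur. Common as well is the reacting core of the amine borane, in which N3, formally positive, is bonded to B5, formally negative; N3 carries H3 and B5 carries H5. In both reactions two bonds form, H3-O2 and H5-C4, and two break, H3-N3 and B5-H5, while C4-O2 drops to a single bond. The thiophene ring and its sulfur take part in none of these changes. The one group that is changed stands directly on N3, an atom that loses a bond. In the (methoxycarbonyl)methyl member a methylene carbon joins N3 to a methyl ester; in the methoxymethyl member a methylene carbon joins N3 to an ether oxygen bearing a methyl group. The products are, in both reactions, the same alcohol, in which C4 bears the former H5 and O2 bears the former H3, and in each a neutral aminoborane, in which N3 carries its group and one hydrogen and B5 carries two hydrogens.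

A barrier means, for both members, the height above the separated molecules; the numbers compared are electronic energies in the gas phase; gaps of 1.0 kcal/mol or less are left uncalled; the energies at both levels rest on the geometries optimised at B3LYP-D3(BJ)/def2-SVP.

At M06-2X/def2-TZVP the calculation gives 7.1 kcal/mol for the (methoxycarbonyl)methyl member and 5.3 kcal/mol for the methoxymethyl member; the gap is 1.8 kcal/mol, and the lower barrier is the methoxymethyl member's.

At ωB97M-V/def2-TZVP one finds a barrier of 8.6 kcal/mol for the (methoxycarbonyl)methyl member and of 7.4 kcal/mol for the methoxymethyl member, a gap of 1.2 kcal/mol with the methoxymethyl member as the lower.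

Set against M06-2X/def2-TZVP, ωB97M-V/def2-TZVP moves the (methoxycarbonyl)methyl member's barrier by +1.5 kcal/mol and the methoxymethyl member's by +2.1 kcal/mol: the gap (the methoxymethyl member's barrier less the (methoxycarbonyl)methyl member's) goes from -1.8 kcal/mol to -1.2 kcal/mol and so moves by 0.6 kcal/mol.

Taking the counted pairs of the class together, 102 pairs of 106 reactions, a single barrier moves by a median of 1.8 kcal/mol, the gap of a pair by a median of 0.1 kcal/mol, signs left aside; eight of ten gaps stay within 0.3 kcal/mol; where the gap is called at M06-2X/def2-TZVP, in 51 pairs, the order holds at ωB97M-V/def2-TZVP in 50, turns in none and is too close to call in 1; the class's count takes in this pair too.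

Where a further pair of the class comes in, the gap at ωB97M-V/def2-TZVP is estimated as the gap at M06-2X/def2-TZVP, plus or minus 0.3 kcal/mol in eight cases of ten; a single barrier is another matter: its median move, 1.8 kcal/mol, is at least twice the gap's, 0.1 kcal/mol; the 0.3 kcal/mol comes from the spread of the gaps' moves and says nothing of the error of either level.

With 0.6 kcal/mol, the move of this pair's gap lies beyond the allowance of 0.3 kcal/mol; and the order stands: the lower barrier is the methoxymethyl member's at M06-2X/def2-TZVP and at ωB97M-V/def2-TZVP.

How often such an estimate holds was counted on some computed cases of the class; for further cases it may hold less often.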